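Bonds to make and break in `C/[N:8]=[N+:5](\C)[N-:7]c1ccccc1.CO[C:3]#[CH:1]>>CO[C:3]1=[CH:1][N:8](C)[N:5](C)[N:7]1c1ccccc1`: N8-C1 and N7-C3 are the two new bonds, each joining an end of a three-nitrogen chain to an alkyne carbon.

The step drawn here, read from left to right, is a 1,3-dipolar cycloaddition of an azimine to an alkyne.

Nothing is drawn as breaking outright. N8-N5 drops to a single bond, and C1-C3, a triple bond on the left, is a double bond on the right.

Two molecules on the left. The first, `C/[N:8]=[N+:5](\C)[N-:7]c1ccccc1`, is an open chain running N8, N5, N7. N8 is doubly bonded to N5 and carries a methyl group. N5, the middle atom, carries the other methyl group and the formal positive charge. N7 carries the formal negative charge and a phenyl ring.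

The second, `[CH:1]#[C:3]OC`, is a terminal alkyne. C3 carries a methoxy group through its oxygen, and C1 carries a single hydrogen.

One molecule on the right: `CO[C:3]1=[CH:1][N:8](C)[N:5](C)[N:7]1c1ccccc1`, a five-membered ring of three nitrogens and two carbons, with no formal charges drawn. The two ends of the chain are not interchangeable here: the phenyl-bearing N7 is bonded to the methoxy-bearing C3, and the methyl-bearing N8 is bonded to C1, which keeps its hydrogen.

One set of geometries, optimised at B3LYP-D3(BJ)/def2-SVP, serves both levels; reaction energies are differences between the separate, relaxed molecules of the two sides; electronic energies in the gas phase are used throughout.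

At M06-2X/def2-TZVP this step's reaction energy is -70.3 kcal/mol; at ωB97M-V/def2-TZVP it is -74.0 kcal/mol: the reaction energy shifts by -3.7 kcal/mol.

For this class (413 counted steps), shifts run from -3.7 kcal/mol to -1.8 kcal/mol in eight cases of ten, with a median of -2.8 kcal/mol; among those counted, this step lies at the lower end of that span.

For a further step of this class, take 2.8 kcal/mol off the value at M06-2X/def2-TZVP, and the result estimates that step's reaction energy at ωB97M-V/def2-TZVP, with a margin of 1.0 kcal/mol, as far as that span reaches from the median; it is the shift's spread that the margin measures: how near either level comes to the true value is another matter.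

Applied to this step, the rule turns -70.3 kcal/mol into -73.1 kcal/mol (less 2.8 kcal/mol), against -74.0 kcal/mol at ωB97M-V/def2-TZVP, 0.9 kcal/mol away, inside the margin.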